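At the reactant end of the path the atoms stand as on the left of this step: `C[C:1](C)=[C:4](/[C:5](N)=C/O)[NH2:7]>>C[C:1](C)([C-:4]=[NH2+:7])/[C:5](N)=C/O`. On the left, C1 carries two methyl groups and a double bond to C4. C4 carries C5 and the amino group with N7. C5 carries a second amino group and a double bond to a carbon that bears a hydroxyl group. The molecule holds no ring and no formal charge.

On the right, C1 has four single bonds: to its two methyl groups, to C4 and to C5. C4 has two neighbours, C1 and N7, and is drawn with a formal negative charge. N7 is drawn with a formal positive charge and a double bond to C4, and it keeps its two hydrogens. The two formal charges cancel, so the molecule stays neutral overall.

Reading the two sides against each other gives the bonds that change. C5-C1 forms and C4-C5 breaks, so C5 moves across from C4 to the neighbouring C1, carrying its amino group and its hydroxyl-bearing carbon with it. C4-C1 drops to a single bond. C4-N7 rises to a double bond. The two methyl groups stay on C1, and the second amino group stays on C5.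

Does this shift pass through an intermediate on its way from one end to the other? The path has a single stage.

Where, then, does the transition state lie on that path? The answer needs a measure of bond change and a scale for the energy. The bond orders are of Wiberg's kind, in the IAO basis and the charges are IAO charges. The level is B3LYP-D3(BJ)/def2-SVP in the gas phase and the energies are given in electronic energy, unless something else is named; a barrier is counted from the minimum at the reactant end of the path. The transition state lies at 43% of the stretch of the path in which the bonds change, and judged by how far the bond changes have come, the transition state is central.

What does the molecule look like at that saddle point? Three of the labelled atoms, C1, C4 and C5, form a ring there, and C4-N7, also a bond that changes, lies outside it. The two distances to read are those from C5 to C1 and to C4. 43% into the stretch of the path in which the bonds change, the electronic energy at B3LYP-D3(BJ)/def2-SVP in the gas phase stands at 69.8 kcal/mol above the minimum at the reactant end of the path; C5-C1 is 1.82 Å long (bond order 0.51), C4-C5 is 1.67 Å long (0.69).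

Which of the two bonds has come further there? At the transition state, C5-C1 is further along than C4-C5.

How high is the climb to this saddle point? The calculation puts it at a 69.8 kcal/mol barrier in electronic energy above the minimum at the reactant end of the path at B3LYP-D3(BJ)/def2-SVP in the gas phase. Beside it stands a 70.0 kcal/mol barrier in electronic energy above the minimum at the reactant end of the path at ωB97M-V/def2-TZVP//B3LYP-D3(BJ)/def2-SVP in the gas phase.

What does the path hold beyond the saddle point? The next place to look is further along the path, with C5-C1 as the new bond and C4-C5 as the one that is lost. 76% into the stretch of the path in which the bonds change, the electronic energy at B3LYP-D3(BJ)/def2-SVP in the gas phase stands at 54.7 kcal/mol above the minimum at the reactant end of the path; C5-C1 is 1.59 Å long (bond order 0.86), C4-C5 is 2.01 Å long (0.22). The point at 76% of that stretch is not the path's end: its energy stands 17.2 kcal/mol above the minimum at the product end of the path. The step carries a reaction energy of 37.5 kcal/mol in electronic energy between the minima at the two ends of the path at B3LYP-D3(BJ)/def2-SVP in the gas phase.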